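On seeing the structures, the forecaster thought of a dipole adding across a small ring alkene. The two starting materials are `[O-:1][N+:6]#[C:8]c1cccc(Cl)c1` and `[CH:3]1=[CH:4]C1`, and the product is `Clc1cccc([C:8]2=[N:6][O:1][C@H:3]3C[C@@H:4]23)c1`. As drawn, the first carries a carbon-nitrogen-oxygen chain on a chlorinated benzene ring, with a formal negative charge on the oxygen and a formal positive charge on the nitrogen. The second is a three-membered carbon ring with one double bond. In the product the new bonds C8-C4 and O1-C3 close a five-membered ring, which shares the C4-C3 edge with the three-membered ring.

The forecaster reasoned that both new bonds would form in a single pass through one transition state, though unequally. It reasoned that the carbon end of the dipole should be the better accepting terminus and that carbon-carbon overlap should be the stronger and more directional. It also thought that the filled orbital of the alkene would interact mainly with the empty orbital of the dipole, and that this interaction would be concentrated at the dipole carbon. The forecaster therefore expected the carbon-carbon contact to be the tighter of the two at the transition state, and expected the carbon-oxygen contact to be the longer one. On the energy side, the forecaster argued that the opening of the alkene's double bond should release a good deal of energy and that this alkene should be among the most reactive partners for a dipole. It concluded that the barrier from the complex would be low. With a low barrier, the forecaster expected a transition state early on the path, with geometries that should still be close to those of the starting molecules.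

Now to what the calculation has for this pair. For naming, partner A is `[O-:1][N+:6]#[C:8]c1cccc(Cl)c1`, which bears O1, N6 and C8, and partner B is `[CH:3]1=[CH:4]C1`, which bears C3 and C4. The reacting atoms O1, N6, C8, C4 and C3 form a ring of five atoms at the saddle point, and along the path the bonds change in one stage. The optimised saddle point has C8-C4 at 2.28 Å at the transition state. On this carbon-carbon distance, the forecast of 2.15 Å for C8-C4 came out 0.13 Å too short, which counts as a hit. The other contact appears as O1-C3 at 2.43 Å. The forecast of 2.35 Å for O1-C3 came out 0.08 Å too short, which counts as a hit. For scale, the finished ring has C8-C4 at 1.49 Å at the product end of the path and O1-C3 at 1.41 Å.

How far along are the bonds at this geometry? A word on definitions: bond orders are Wiberg bond orders in the IAO basis and charges are IAO charges, at B3LYP-D3(BJ)/def2-SVP. By that measure, C8-C4 has made 23% of its change in bond order at the transition state, and O1-C3 has made 17% of its change in bond order. For the pair, the two forming bonds have made 20% of their change in bond order on average. The bonds inside the two partners can be followed as well: the calculation finds C8-N6 with a bond order of 2.10, C4-C3 with a bond order of 1.70 and O1-N6 with a bond order of 1.44. As to where the saddle point lies on the path, the blind forecast that the transition state would be early holds: the saddle point is early.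

That leaves the energies, and their convention comes in here: barriers are counted from the complex of the two partners; unless something else is named they are given in enthalpy, in the gas phase, at ωB97M-V/def2-TZVP//B3LYP-D3(BJ)/def2-SVP. What does it cost to bend each molecule into its shape at the saddle point? In the energy split, the 13.0 kcal/mol of electronic energy to distort partner A, the 3.7 kcal/mol of electronic energy to distort partner B and the electronic interaction energy of -11.5 kcal/mol between them add up to the barrier of 5.2 kcal/mol in electronic energy above the separated molecules at B3LYP-D3(BJ)/def2-SVP in the gas phase. The end of the path is marked by a reaction energy in enthalpy between the minima at the two ends of the path at ωB97M-V/def2-TZVP//B3LYP-D3(BJ)/def2-SVP in the gas phase that comes to -70.4 kcal/mol. The height of the climb comes out as a 12.0 kcal/mol barrier in enthalpy above the complex of the two partners at ωB97M-V/def2-TZVP//B3LYP-D3(BJ)/def2-SVP in the gas phase. Against that value, the blind forecast of 8.0 kcal/mol for the barrier in enthalpy above the complex of the two partners at ωB97M-V/def2-TZVP//B3LYP-D3(BJ)/def2-SVP in the gas phase came out 4.0 kcal/mol too low.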